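`O=C1CC[N+:7](=[CH2:2])[N-:3]1.C[CH:5]=[CH2:6]>>C[C@@H:5]1[N:3]2C(=O)CC[N:7]2[CH2:2][CH2:6]1`

`O=C1CC[N+:7](=[CH2:2])[N-:3]1.COC(=O)O[CH:5]=[CH2:6]>>COC(=O)O[C@H:5]1[N:3]2C(=O)CC[N:7]2[CH2:2][CH2:6]1`

Taken from left to right as drawn, each of the two reactions is a 1,3-dipolar cycloaddition of an azomethine imine to an alkene.

One change separates the two structures: the group on C5 of the alkene is methyl in the methyl member and methoxycarbonyloxy in the methoxycarbonyloxy member. Left-hand side of each reaction, two molecules. One is the azomethine imine, a five-membered ring with a carbonyl group in it. Its exocyclic methylene carbon C2 is double-bonded to the positively charged N7, and N7 is bonded to the negatively charged N3. The other is the alkene, with its terminal carbon C6 double-bonded to C5. Right-hand side of each, one neutral molecule: two five-membered rings sharing a nitrogen-nitrogen bond. New on this side are C2-C6 and N3-C5. C2-N7 drops to a single bond, C6-C5 drops to a single bond, and both formal charges are gone. The new ring is N3, C5, C6, C2, N7. Note where the changed group sits: directly on C5 on both sides, so on an atom whose bonds change. The methyl member has it attached to C5 through carbon, the methoxycarbonyloxy member through an oxygen atom.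

Structures are not part of the comparison: reactants and products are those of B3LYP-D3(BJ)/def2-SVP, and so are the harmonic frequencies; the reaction energies compared come from the single level B3LYP-D3(BJ)/def2-SVP, for the gas phase; right-hand side less left-hand side, taken between the separate, relaxed molecules of the two sides: that is either member's reaction energy; a difference of 1.0 kcal/mol or less is too close to call; above that, the lower reaction energy is the more negative or less positive one; in the zero-point-corrected energy each molecule's electronic energy is raised by the zero-point energy of its harmonic vibrations.

In electronic energy the methyl member shows a reaction energy of -44.6 kcal/mol, the methoxycarbonyloxy member one of -45.5 kcal/mol, 0.9 kcal/mol from each other: no lower member is named.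

The methyl member's reaction energy in the zero-point-corrected energy amounts to -39.3 kcal/mol, the methoxycarbonyloxy member's to -40.5 kcal/mol: the methoxycarbonyloxy member is lower in reaction energy by 1.2 kcal/mol.

Run the methoxycarbonyloxy member's reaction forwards and the methyl member's backwards, on paper: the energy of that exchange is the methoxycarbonyloxy member's reaction energy less the methyl member's.

The methyl member's reaction energy shifts by +5.3 kcal/mol between electronic energy and the zero-point-corrected energy; the methoxycarbonyloxy member's shifts by +5.0 kcal/mol; that takes the difference from -0.9 kcal/mol to -1.2 kcal/mol: a change of 0.3 kcal/mol.

From 303 reactions of this class 288 pairs were formed and counted: a reaction energy shifts by 4.9 kcal/mol in the median, a difference by 0.2 kcal/mol (sizes only); eight in ten differences change by 0.5 kcal/mol at most; for the 200 pairs that can be ranked in electronic energy, the ranking in the zero-point-corrected energy is the same in 184, reversed in none and too close to call in 16; this pair was itself counted for the class.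

For one more pair from the class, the difference in electronic energy is kept as the estimate in the zero-point-corrected energy, with 0.5 kcal/mol either way covering eight cases out of ten; in 184 of the 200 ranked pairs the lower member stays the same; single reaction energies are shifted at least twice as much, 4.9 kcal/mol against 0.2 kcal/mol in the median; the accuracy of the harmonic treatment is not what these counts test.

In this pair the difference changes by 0.3 kcal/mol, within the rule's 0.5 kcal/mol; in electronic energy no lower member can be named, while in the zero-point-corrected energy the methoxycarbonyloxy member lies lower.

How often such an estimate holds was counted on some computed cases of the class; for further cases it may hold less often.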